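`Cc1ccc(-[c:4]2[n:7][s:9][c:2](=O)[o:5]2)cc1`

Start with the ring as drawn. C4 carries a para-methylphenyl group and is bonded to N7 and O5 inside a five-membered ring. N7 is bonded to S9, S9 is bonded to C2, and C2 carries the carbonyl oxygen and closes the ring through O5. The reaction as drawn is `Cc1ccc(-[c:4]2[n:7][s:9][c:2](=O)[o:5]2)cc1>>Cc1ccc([C:4]#[N+:7][S-:9])cc1.O=[C:2]=[O:5]`.

As drawn, from left to right, this step is a loss of carbon dioxide from a 1,3,4-oxathiazol-2-one to a nitrile sulfide.

Bonds C4-O5 and S9-C2 break, C2-O5 rises to a double bond, and C4-N7 rises to a triple bond. From these structures one would expect a slow step that needs strong heating. The forecaster reasoned that delocalisation within the ring should make it cost more to break than an ordinary saturated ring. It reasoned that the forming carbon dioxide should stabilise the transition state, and that the aryl group on C4 should spread the developing charge. The para methyl group was thought to help slightly.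

For the energy of the products, the forecaster expected carbon dioxide release to drive the reaction. It reasoned that the reactive nitrile sulfide and the lost ring stabilisation should outweigh that gain. The forecaster concluded that the step should be uphill in electronic energy.

The first question for the calculation is how high the climb is. To put numbers on this, barriers are counted from the reactant at its lowest located minimum; unless something else is named they are given in electronic energy, in the gas phase, at ωB97M-V/def2-TZVP//B3LYP-D3(BJ)/def2-SVP. The calculation gives a 41.1 kcal/mol barrier in electronic energy above the reactant at its lowest located minimum at ωB97M-V/def2-TZVP//B3LYP-D3(BJ)/def2-SVP in the gas phase. As to the height, the blind forecast of 33.0 kcal/mol for the barrier in electronic energy above the reactant at its lowest located minimum at ωB97M-V/def2-TZVP//B3LYP-D3(BJ)/def2-SVP in the gas phase lies 8.1 kcal/mol under the calculated value.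

A synthetic chemist then wants to know what that figure becomes in the other kinds of energy. Next in line stands a 39.0 kcal/mol barrier in electronic energy with zero-point energy above the reactant at its lowest located minimum at ωB97M-V/def2-TZVP//B3LYP-D3(BJ)/def2-SVP in the gas phase. Enthalpy comes after that, with a 39.5 kcal/mol barrier in enthalpy above the reactant at its lowest located minimum at ωB97M-V/def2-TZVP//B3LYP-D3(BJ)/def2-SVP in the gas phase. Free energy in its harmonic form shows a 36.9 kcal/mol barrier in free energy (harmonic, 1 atm) above the reactant at its lowest located minimum at ωB97M-V/def2-TZVP//B3LYP-D3(BJ)/def2-SVP in the gas phase. The treatment of the low modes brings a 37.7 kcal/mol barrier in free energy (low modes after Grimme, 1 atm) above the reactant at its lowest located minimum at ωB97M-V/def2-TZVP//B3LYP-D3(BJ)/def2-SVP in the gas phase.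

The standard state of a free energy for dissolved species is the fixed reference concentration at which each species is counted. On that footing the harmonic treatment shows a 36.9 kcal/mol barrier in free energy (harmonic, 1 M) above the reactant at its lowest located minimum at ωB97M-V/def2-TZVP//B3LYP-D3(BJ)/def2-SVP in the gas phase. The low-mode treatment there shows a 37.7 kcal/mol barrier in free energy (low modes after Grimme, 1 M) above the reactant at its lowest located minimum at ωB97M-V/def2-TZVP//B3LYP-D3(BJ)/def2-SVP in the gas phase.

Now keep the geometries and change the method used for the energy. The barrier in electronic energy above the reactant at its lowest located minimum in the gas phase, always with the saddle point and the minima on both sides as optimised at B3LYP-D3(BJ)/def2-SVP, comes to 33.5 kcal/mol at B3LYP-D3(BJ)/def2-SVP, 40.1 kcal/mol at ωB97X-D/def2-SVP, 40.4 kcal/mol at ωB97X-D/def2-TZVP and 41.1 kcal/mol at ωB97M-V/def2-TZVP. Going from B3LYP-D3(BJ)/def2-SVP to ωB97X-D/def2-SVP//B3LYP-D3(BJ)/def2-SVP, in electronic energy in the gas phase, raises the barrier, counted from the reactant at its lowest located minimum, by 6.6 kcal/mol. Going from B3LYP-D3(BJ)/def2-SVP to ωB97X-D/def2-TZVP//B3LYP-D3(BJ)/def2-SVP, in electronic energy in the gas phase, raises the barrier, counted from the reactant at its lowest located minimum, by 6.9 kcal/mol.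

That leaves the question of where the step leads. The path ends with a reaction energy of 17.2 kcal/mol in electronic energy between the minima at the two ends of the path at ωB97M-V/def2-TZVP//B3LYP-D3(BJ)/def2-SVP in the gas phase. The geometry's own level has a reaction energy of 8.5 kcal/mol in electronic energy between the minima at the two ends of the path at B3LYP-D3(BJ)/def2-SVP in the gas phase. The calculation adds a reaction energy of 21.7 kcal/mol in electronic energy between the separate, relaxed molecules of the two sides at ωB97M-V/def2-TZVP//B3LYP-D3(BJ)/def2-SVP in the gas phase. The blind forecast of 9.0 kcal/mol for the reaction energy in electronic energy between the separate, relaxed molecules of the two sides at ωB97M-V/def2-TZVP//B3LYP-D3(BJ)/def2-SVP in the gas phase lies 12.7 kcal/mol under the calculated value.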